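The forecaster had the two structures, the bonds that change, the level and the medium, and it had no number of the calculation: no energy, no distance, no bond order. The step as drawn is `O=C1CC[N+:3](=[CH2:5])[N-:8]1.COB(OC)[CH:6]=[CH2:7]>>COB(OC)[C@@H:6]1[CH2:5][N:3]2CCC(=O)[N:8]2[CH2:7]1`. The step drawn here, read from left to right, is a 1,3-dipolar cycloaddition of an azomethine imine to an alkene. Partner A is `[CH2:5]=[N+:3]1CCC(=O)[N-:8]1`, which bears N3, C5 and N8, and partner B is `[CH2:7]=[CH:6]B(OC)OC`, which bears C6 and C7.

Partner A is a five-membered ring that holds a carbonyl group, two methylene groups, N3 and N8. N3 carries a formal positive charge and a double bond to the exocyclic methylene carbon C5. N8 carries a formal negative charge and stands between N3 and the carbonyl carbon. Partner B is an alkene: C6 bears one hydrogen and the dimethoxyboryl group, and C7 bears two hydrogens. Two bonds form, C5-C6 and N8-C7. C5-N3 drops to a single bond, and so does C6-C7. In the product C6, C5, N3, N8 and C7 make up a new ring, the formal charges on N3 and N8 are gone, and C6 is a stereocentre. Neither the carbonyl group nor the two ring methylene groups of partner A gain or lose a bond in the drawing, and the boron-oxygen bonds of partner B stay as drawn.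

A forecast from this drawing would have to name a barrier, the C5-C6 and N8-C7 lengths at the transition state and the look of that state. The forecaster pictured N8 as the nucleophilic end of the dipole and C5 as its electrophilic end. It reasoned that the empty p orbital on boron would pull density out of C7. The forecaster judged the attack of the nitrogen lone pair on C7 to be the main orbital interaction, so N8-C7 should be the shorter of the two new bonds at the transition state. The forecaster expected C5-C6 to be the longer one, with a poorer charge match between its two atoms. The forecaster reasoned that the dipole was already stabilised and conjugated and that boron would activate the alkene only modestly. From those two points it inferred the height of the barrier above the complex of the partners. It concluded that both bonds would still lie beyond bonding distance at the saddle point, that the alkene would be only partly pyramidalised, and that the transition state would be central.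

The geometry of the saddle point comes first. The path has a single stage, and its saddle point has a single imaginary frequency of 370i cm-1. Within that mode, of the stretching of the two forming bonds in the imaginary mode, C5-C6 makes up 60%. The optimised structure has a C5-C6 distance of 2.24 Å at the transition state; the forecast of 2.35 Å for C5-C6 turned out 0.11 Å too long, which counts as a hit. The other forming bond comes with an N8-C7 distance of 2.09 Å. The forecast of 2.15 Å for N8-C7 turned out 0.06 Å too long, which counts as a hit. The closed ring has a C5-C6 distance of 1.56 Å at the product end of the path and an N8-C7 distance of 1.45 Å.

The electrons come next. For the numbers that describe them, bond orders are Wiberg bond orders in the IAO basis and charges are IAO charges, at B3LYP-D3(BJ)/def2-SVP. The two forming bonds have reached a C5-C6 bond order of 0.35 at the transition state and an N8-C7 bond order of 0.40. The two bonds drawn double in the reactants keep a C5-N3 bond order of 1.38 and a C6-C7 bond order of 1.44. C5-C6 stands at 37% of its change in bond order, and N8-C7 stands at 40% of its change in bond order. On average the two forming bonds stand at 38% of their change in bond order, with a synchronicity of 0.96 at the transition state. N8-C7 and C5-C6 are about equally far along at the transition state, and along the path N8-C7 and C5-C6 change together. On the character of the saddle point, the blind forecast that the transition state would be central does not hold: this is an early transition state. Between the partners, partner A has given up 0.04 e of charge at the transition state, and partner B has taken up 0.04 e of charge at the transition state.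

The energy side remains. For the energies that follow, unless something else is named, an energy here is an electronic energy at B3LYP-D3(BJ)/def2-TZVP on geometries from B3LYP-D3(BJ)/def2-SVP in the gas phase and a barrier is counted from the complex of the two partners. The cost of deforming each partner into its saddle-point shape belongs here: the electronic distortion energy of partner A at B3LYP-D3(BJ)/def2-SVP in the gas phase, 13.2 kcal/mol, is larger than that of partner B, 7.4 kcal/mol. Against that cost stands an electronic interaction energy of -21.0 kcal/mol between the two distorted partners at the transition state at B3LYP-D3(BJ)/def2-SVP in the gas phase. The step as a whole comes out with a reaction energy of -21.9 kcal/mol at B3LYP-D3(BJ)/def2-TZVP//B3LYP-D3(BJ)/def2-SVP in the gas phase, in electronic energy, between the minima at the two ends of the path. For the climb itself, the barrier in electronic energy above the complex of the two partners in the gas phase, always with the saddle point and the minima on both sides as optimised at B3LYP-D3(BJ)/def2-SVP, comes to 13.0 kcal/mol at B3LYP-D3(BJ)/def2-SVP, 10.0 kcal/mol at PBE0-D3(BJ)/def2-SVP, 14.3 kcal/mol at ωB97X-D/def2-SVP, 16.4 kcal/mol at ωB97X-D/def2-TZVP and 14.7 kcal/mol at B3LYP-D3(BJ)/def2-TZVP. The blind forecast of 12.5 kcal/mol for the barrier in electronic energy above the complex of the two partners at B3LYP-D3(BJ)/def2-TZVP//B3LYP-D3(BJ)/def2-SVP in the gas phase turned out 2.2 kcal/mol too low. On the same geometries the more reliable ωB97M-V/def2-TZVP gives this step a barrier of 15.1 kcal/mol and a reaction energy of -32.2 kcal/mol.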